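`C[B:7](C)[CH2:4]/[CH:8]=[CH:2]/c1ccccc1Cl`

B7-C2 has to be made and B7-C4 has to be broken in `C[B:7](C)[CH2:4]/[CH:8]=[CH:2]/c1ccccc1Cl>>C[B:7](C)[C@@H:2](c1ccccc1Cl)[CH:8]=[CH2:4]`. The step drawn here, read from left to right, is a 1,3-borotropic shift of an allylboron compound.

What does boron carry at the start? B7 has three neighbours: two methyl groups and the methylene carbon C4. It bears no formal charge, and the drawn molecule has no fourth group on boron.

What lies along the carbon chain? C4 is joined to C8 by a single bond, and C8 is joined to C2 by a double bond, drawn trans. C8 bears one hydrogen. C2 bears one hydrogen and a benzene ring, which has a chlorine atom on the ring carbon next to the point of attachment. The three carbons C4, C8 and C2 make up the allyl unit, and boron stands at its C4 end.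

Which bonds change apart from the two at boron? C4-C8 rises to a double bond and C8-C2 drops to a single bond.

Do the outer groups take part? The two methyl groups stay on B7 as drawn, and the chlorine atom stays on its ring. The link between C2 and the ring is also drawn unchanged.

What is new in the product? The new B7-C2 bond makes C2 a stereocentre, drawn as a single configuration, with four different groups: boron, the chlorinated ring, one hydrogen and C8. C4 is now the methylene end of a terminal vinyl group.

The geometries come from B3LYP-D3(BJ)/def2-SVP; the barriers, electronic energies in the gas phase, count from the reactant at its lowest located minimum. This step's barrier is 18.3 kcal/mol at B3LYP/def2-SVP and 15.5 kcal/mol at B3LYP-D3(BJ)/def2-SVP: it moves by -2.8 kcal/mol. That move has a median of -2.2 kcal/mol in its class (131 steps computed alike) and runs from -3.0 kcal/mol to -1.4 kcal/mol in eight of ten: this step lies inside that span. In eight of ten or more of these steps the class's median, added to the barrier at B3LYP/def2-SVP, gave the barrier at B3LYP-D3(BJ)/def2-SVP to within 0.8 kcal/mol: on a next step of the class computed alike allow for that much. On this step itself 18.3 kcal/mol with the median added gives 16.1 kcal/mol, 0.6 kcal/mol from the 15.5 kcal/mol at B3LYP-D3(BJ)/def2-SVP: within that allowance; with nothing added the two barriers lie 2.8 kcal/mol apart; this step is one of the 131 steps counted.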